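`Brc1ccc(S[C:7]([O:8][CH2:5][CH:1]=[CH2:6])=[S:2])cc1>>Brc1ccc(S[C:7](=[O:8])[S:2][CH2:6][CH:1]=[CH2:5])cc1`

`COc1ccccc1S[C:7]([O:8][CH2:5][CH:1]=[CH2:6])=[S:2]>>COc1ccccc1S[C:7](=[O:8])[S:2][CH2:6][CH:1]=[CH2:5]`

Read from left to right, both reactions drawn here are of one class: each is a [3,3] rearrangement of an O-allylic thiono compound to the S-allylic thiolo compound, drawn as one step.

One change separates the two structures: the substituent on the aryl ring. The 4-bromophenyl member has bromine on the ring carbon opposite the one bound to the aryl sulfur. The 2-methoxyphenyl member has a methoxy group on the ring carbon right beside that one, and no bromine.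

Everything else is common to both. Each reactant is a dithiocarbonate. Its central carbon C7 carries the aryl sulfur, a doubly bonded sulfur S2 and an oxygen O8. O8 holds the allyl chain: C5 is the methylene on oxygen, and C1 is doubly bonded to the terminal carbon C6.

In both reactions, S2-C6 forms and O8-C5 breaks. In the same step, C7-O8 rises to a double bond, S2-C7 drops to a single bond, C5-C1 rises to a double bond and C1-C6 drops to a single bond. S2, C7, O8, C5, C1 and C6 make up the ring of six atoms in which this happens.

Position of the changed group: the aryl sulfur sits on C7 and keeps that bond. Neither the bromine nor the methoxy group stands on S2, C6, O8 or C5, or next to one of them; both are further off, out on the aryl ring.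

Each product has C7 doubly bonded to O8 and singly bonded to two sulfurs: the aryl sulfur with its ring, and S2, which now carries the allyl chain through C6.

Two barriers that lie 1.0 kcal/mol or less apart count as too close to call; the energies at both levels rest on the geometries optimised at B3LYP-D3(BJ)/def2-SVP; the kind of energy and the medium stay the same throughout: electronic energy, in the gas phase; the two barriers have the same kind of zero: the reactant at its lowest located minimum.

The barriers at B3LYP/def2-SVP are 28.6 kcal/mol for the 4-bromophenyl member and 26.3 kcal/mol for the 2-methoxyphenyl member; the 2-methoxyphenyl member's is the lower by 2.3 kcal/mol.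

At B3LYP-D3(BJ)/def2-SVP the barrier is 26.4 kcal/mol for the 4-bromophenyl member and 24.5 kcal/mol for the 2-methoxyphenyl member; the gap is 1.9 kcal/mol, and the lower barrier is the 2-methoxyphenyl member's.

Between B3LYP/def2-SVP and B3LYP-D3(BJ)/def2-SVP the two barriers move by -2.2 kcal/mol (the 4-bromophenyl member) and -1.8 kcal/mol (the 2-methoxyphenyl member); with its sign, as the 2-methoxyphenyl member's barrier less the 4-bromophenyl member's, the gap reads -2.3 kcal/mol and then -1.9 kcal/mol: a move of 0.4 kcal/mol.

Over 143 counted pairs, made of 121 reactions of this class, barriers move by 2.5 kcal/mol in the median, gaps by 0.8 kcal/mol, each taken without its sign; in eight of ten pairs the gap moves by 1.6 kcal/mol at most; where the gap is called at B3LYP/def2-SVP, in 77 pairs, the order holds at B3LYP-D3(BJ)/def2-SVP in 55, turns in 3 and is too close to call in 19; the count takes in this pair too.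

With a further pair of the class in view, what the gap is at B3LYP/def2-SVP serves as the estimate at B3LYP-D3(BJ)/def2-SVP, and eight of ten stay within 1.6 kcal/mol of that; against a gap's 0.8 kcal/mol, a barrier's own median move is 2.5 kcal/mol: twice as much or more; how true either level is lies outside these numbers.

Here the gap moves by 0.4 kcal/mol, which is within the allowance of 1.6 kcal/mol; the pair's order holds: the 2-methoxyphenyl member has the lower barrier at B3LYP/def2-SVP and at B3LYP-D3(BJ)/def2-SVP.

How often such an estimate holds was counted on some computed cases of the class; for further cases it may hold less often.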